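`[BH3-:6][NH3+:3].C[C@@H](C1CCC1)[CH:4]=[O:5]`

You have four bonds to keep in view in this step: H3-O5 and H6-C4 form, H3-N3 and B6-H6 break, and here is the reaction as drawn, labels included: `[BH3-:6][NH3+:3].C[C@@H](C1CCC1)[CH:4]=[O:5]>>[BH2:6][NH2:3].C[C@@H](C1CCC1)[CH2:4][OH:5]`. The step drawn here, read from left to right, is a transfer of two hydrogens from an amine borane to a carbonyl group.

Start on the left. N3 and B6 are joined, and each of them holds three hydrogens; the ones that will move are called H3 on N3 and H6 on B6. In the other molecule, C4 is double-bonded to O5 and holds one hydrogen. Its remaining neighbour is a carbon that bears a methyl group and a cyclobutane ring, a ring of four carbons. Now go to the right. There the former H3 stands on O5 and the former H6 stands on C4, so the carbonyl group has become an alcohol and C4-O5 drops to a single bond. N3 and B6 are left with two hydrogens each. The carbon next to C4 is drawn with the same stereo mark on both sides, and none of the four bonds touches it. So you are following two hydrogens: H3 moves from N3 to O5, and H6 moves from B6 to C4.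

Now we walk the path from the reactant end, and for that you need two conventions. The level is B3LYP-D3(BJ)/def2-SVP in the gas phase and the energies are given in electronic energy, unless something else is named; a barrier is counted from the complex of the two partners. The charges are IAO charges and the bond orders are of Wiberg's kind, in the IAO basis.

Put your eye on H3 and H6 and the four bonds they share: at 25% of the stretch of the path in which the bonds change the electronic energy at B3LYP-D3(BJ)/def2-SVP in the gas phase is 8.1 kcal/mol above the complex of the two partners, with H3-O5 at 1.53 Å (bond order 0.16), H6-C4 at 1.68 Å (0.18), H3-N3 at 1.06 Å (0.73), B6-H6 at 1.25 Å (0.77).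

Where does the transition state lie? The transition state lies at 38% of the stretch of the path in which the bonds change. How high is the barrier? For the path itself the climb comes out as a barrier of 10.2 kcal/mol in electronic energy above the complex of the two partners at B3LYP-D3(BJ)/def2-SVP in the gas phase. Right beside it stands a barrier of 13.7 kcal/mol in electronic energy above the complex of the two partners at ωB97M-V/def2-TZVP//B3LYP-D3(BJ)/def2-SVP in the gas phase. How far have the four bonds come there? The four forming and breaking bonds have made 37% of their change in bond order at the transition state, on average: by that measure (under 40% early, over 60% late) it is early; where it lies on the way, in per cent of the stretch, is another measure.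

Turn to H6, the atom that moves from B6 to C4. At the transition state, B6-H6 and H6-C4 are about equally far along. Turn to H3, the atom that moves from N3 to O5. At the transition state, H3-O5 and H3-N3 are about equally far along. Compare now the two bonds that break, B6-H6 and H3-N3. B6-H6 is further along than H3-N3 at the transition state.

Along the path the bonds change in one stage.

Now look at O5 and C4, the atoms that receive H3 and H6: at 75% of the stretch of the path in which the bonds change the electronic energy at B3LYP-D3(BJ)/def2-SVP in the gas phase is 8.7 kcal/mol below the complex of the two partners, with H3-O5 at 0.98 Å (bond order 0.78), H6-C4 at 1.12 Å (0.85), H3-N3 at 1.78 Å (0.10), B6-H6 at 1.82 Å (0.09). The point at 75% of that stretch is not the path's end: its energy stands 8.7 kcal/mol above the minimum at the product end of the path. The step as a whole has a reaction energy of -17.4 kcal/mol in electronic energy between the minima at the two ends of the path at B3LYP-D3(BJ)/def2-SVP in the gas phase.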